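The bonds to make and break, by their atom labels, stand in the drawn reaction `C[CH:9](C)[NH:4][C:6](N)=O>>C[C:9](C)=[NH:4].N[CH:6]=O`. The steps of one class all share one pattern of changing bonds between the same elements; in this step a carbon-hydrogen bond forms, a carbon-hydrogen bond breaks, a carbon-nitrogen bond breaks and a carbon-nitrogen single bond becomes a double bond; the members are steps that start from one molecule, taken from two public data sets and computed anew. Of a structure only the changing bonds, and which of them have an atom in common, decide on membership; 10 non-hydrogen atoms is the largest member's size. The starting molecule, `C[CH:9](C)[NH:4][C:6](N)=O`, is a urea with an isopropyl group on one of its two nitrogens. C6 is the urea carbon: it holds a double bond to oxygen, an amino group and N4. N4 carries one hydrogen of its own and links C6 to C9. C9 is the central carbon of the isopropyl group, and it bears two methyl groups, N4 and H9, its only hydrogen. Four atoms take part in the change: C6, N4, C9 and H9. C9-H9 breaks and C6-H9 forms. Of the two nitrogens on C6, N4 is the one that separates: N4-C6 breaks in the same step. C9-N4 rises to a double bond. In the saddle-point structure C6, N4, C9 and H9 make up a ring of four atoms. One product, `C[C:9](C)=[NH:4]`, is the imine of acetone, with a double bond between C9 and N4 and one hydrogen on N4. The other, `N[CH:6]=O`, is formamide, where C6 now bears the former H9 beside its oxygen and amino group. Both barriers count from the minimum at the reactant end of the path, at B3LYP-D3(BJ)/def2-SVP in the gas phase, with geometries and harmonic frequencies of that level; in this class one molecule passes through the saddle point. To the electronic barrier is added the change in zero-point energy, the energy that a molecule's vibrations keep even at absolute zero. A correction of -3.6 kcal/mol leads from this step's barrier of 90.9 kcal/mol in electronic energy to 87.3 kcal/mol with zero-point energy. Among 83 steps of this class the correction runs from -5.1 kcal/mol to -3.6 kcal/mol in four cases of five, with -4.1 kcal/mol as its median; the step told here lies at the upper end of that range. With only the electronic barrier of a further step in hand: take off 4.1 kcal/mol, keep 1.0 kcal/mol as margin; at least four of five counted steps lay inside. Applied here the rule yields 86.8 kcal/mol, the calculation 87.3 kcal/mol; that leaves 0.5 kcal/mol, which is inside the margin.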